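`CC(C)/[CH:4]=[S+:5]/[O-:7].CO[C:8]#[C:9]C`

We start with the ring of five atoms in which the bonds change, C4, S5, O7, C8 and C9, and we write the whole reaction on the board: `CC(C)/[CH:4]=[S+:5]/[O-:7].CO[C:8]#[C:9]C>>CO[C:8]1=[C:9](C)[C@@H:4](C(C)C)[S:5][O:7]1`. As drawn, from left to right, this step is a 1,3-dipolar cycloaddition of a sulfine (a thiocarbonyl oxide) to an alkyne. This sulfine has two forms, and this step starts from the one with the larger group on carbon across from the oxygen; its barrier and reaction energy count from that form alone.

Let us read the partners one at a time. In the sulfine `CC(C)/[CH:4]=[S+:5]/[O-:7]`, C4 carries a hydrogen and the isopropyl group and is doubly bonded to S5. S5 bears the formal plus charge, and O7, bonded to S5, bears the formal minus charge. In the alkyne `C[C:9]#[C:8]OC`, C8 and C9 are joined by the triple bond, with the methoxy group on C8 and the methyl group on C9. These two carbons and the three atoms of the sulfine make up our ring.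

Now the product as drawn, `CO[C:8]1=[C:9](C)[C@@H:4](C(C)C)[S:5][O:7]1`. The methyl carbon C9 is bonded to C4, and the methoxy carbon C8 is bonded to O7. Two new bonds form, C4-C9 and O7-C8. C4-S5 drops to a single bond. C9-C8 is drawn as a double bond in the ring. S5 stands between C4 and O7, and C4 still carries its hydrogen and its isopropyl group.

We now walk the path from the reactant end, and we fix our terms for the walk. Unless something else is named, an energy here is an electronic energy at B3LYP-D3(BJ)/def2-SVP in the gas phase and a barrier is counted from the complex of the two partners. By bond order is meant the Wiberg bond order in the IAO basis, by charge the IAO charge.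

We put our fingers on C4-C9 and O7-C8 on the climb: at 26% of the stretch of the path in which the bonds change, the electronic energy at B3LYP-D3(BJ)/def2-SVP in the gas phase is 16.2 kcal/mol above the complex of the two partners, with C4-C9 at 2.28 Å (bond order 0.27), O7-C8 at 2.49 Å (0.14).

Where does the transition state lie? The transition state comes at 32% of the stretch of the path in which the bonds change. And how far have the bond changes come at that saddle point? Judged by how far the bond changes have come at the transition state, 27% on average (under 40% early, over 60% late), the transition state is early; the per cent of the stretch says where it lies on the way, which is another measure. For the climb to it, the calculation gives a barrier of 16.8 kcal/mol at B3LYP-D3(BJ)/def2-SVP in the gas phase, in electronic energy, above the complex of the two partners. Right beside it stands a barrier of 24.3 kcal/mol at ωB97M-V/def2-TZVP//B3LYP-D3(BJ)/def2-SVP in the gas phase, in electronic energy, above the complex of the two partners.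

Do C4-C9 and O7-C8 change together or one after the other? Along the path C4-C9 changes before O7-C8. C4-C9 has made half of its change by 40% of the stretch of the path in which the bonds change, and O7-C8 has made half of its change by 63% of that stretch. The path runs in one stage.

We look again at C4-C9 and O7-C8: at 100% of the stretch of the path in which the bonds change, the electronic energy at B3LYP-D3(BJ)/def2-SVP in the gas phase is 47.6 kcal/mol below the complex of the two partners, with C4-C9 at 1.55 Å (bond order 0.98), O7-C8 at 1.43 Å (0.96).

Note that the point at 100% of that stretch is not the path's end: its energy stands 17.0 kcal/mol above the minimum at the product end of the path. The step as a whole has a reaction energy of -64.6 kcal/mol at B3LYP-D3(BJ)/def2-SVP in the gas phase, in electronic energy, between the minima at the two ends of the path. The def2-SVP basis is too small for the bonds of oxidised sulfur. B3LYP-D3(BJ)/def2-SVP puts this step's reaction energy too low: on the same geometries ωB97M-V/def2-TZVP gives -57.2 kcal/mol.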